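In `C[c:2]1[c:7](O)o[c:5](O)[cH:9]1` the five-membered ring holds one oxygen atom flanked by C7 and C5, and each of these two carbons carries a hydroxyl group. C2, next to C7, bears the methyl group; C9, next to C5, bears a hydrogen atom. The product `C[C:2]1=[CH:9][C@@:5]2(O)O[C@:7]21O` keeps every substituent where it was. What differs is the connectivity across the ring: C7-C5 forms, so that C7, C5 and the ring oxygen are joined pairwise, while C2, C9, C5 and C7 make up a four-membered carbon ring. In the drawn structures C7-C2 drops to a single bond, C5-C9 drops to a single bond, and C2-C9 rises to a double bond. At the saddle point the reacting atoms C5 and C7 form a ring of three atoms with the bridging oxygen.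

The saddle point and the minima on either side of it were optimised at B3LYP-D3(BJ)/def2-SVP; every other level discussed below is a single point on those geometries. Two questions are open. How high is the barrier to this ring contraction, and how much does the number move when the level is changed? On conventions, energies are given in electronic energy at B3LYP-D3(BJ)/def2-SVP in the gas phase, unless something else is named, and a barrier is counted from the minimum at the reactant end of the path.

The calculation gives an 89.5 kcal/mol barrier in electronic energy above the minimum at the reactant end of the path at B3LYP-D3(BJ)/def2-SVP in the gas phase. The product end of the path is reached with a 66.2 kcal/mol reaction energy in electronic energy between the minima at the two ends of the path at B3LYP-D3(BJ)/def2-SVP in the gas phase.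

The nearest relative of the geometry's own level is the same combination with the dispersion term left out, for which the calculation gives an 89.6 kcal/mol barrier in electronic energy above the minimum at the reactant end of the path at B3LYP/def2-SVP//B3LYP-D3(BJ)/def2-SVP in the gas phase. As to the size of this term, at B3LYP-D3(BJ)/def2-SVP, in electronic energy, the D3(BJ) dispersion term moves the barrier, counted from the minimum at the reactant end of the path, by 0.1 kcal/mol, which counts as about the same.

Next come the two levels that carry another basis set. For the one, the calculation gives an 87.6 kcal/mol barrier in electronic energy above the minimum at the reactant end of the path at M06-2X/def2-TZVP//B3LYP-D3(BJ)/def2-SVP in the gas phase, along with a 62.2 kcal/mol reaction energy in electronic energy between the minima at the two ends of the path at M06-2X/def2-TZVP//B3LYP-D3(BJ)/def2-SVP in the gas phase. In terms of the shift, set against B3LYP-D3(BJ)/def2-SVP, M06-2X/def2-TZVP//B3LYP-D3(BJ)/def2-SVP lowers the barrier, counted from the minimum at the reactant end of the path, by 1.9 kcal/mol, both in electronic energy in the gas phase.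

For the other, the calculation gives an 87.1 kcal/mol barrier in electronic energy above the minimum at the reactant end of the path at ωB97M-V/def2-TZVP//B3LYP-D3(BJ)/def2-SVP in the gas phase, along with a 60.1 kcal/mol reaction energy in electronic energy between the minima at the two ends of the path at ωB97M-V/def2-TZVP//B3LYP-D3(BJ)/def2-SVP in the gas phase. Here, set against B3LYP-D3(BJ)/def2-SVP, ωB97M-V/def2-TZVP//B3LYP-D3(BJ)/def2-SVP lowers the barrier, counted from the minimum at the reactant end of the path, by 2.4 kcal/mol, both in electronic energy in the gas phase.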